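`O=c1c(/C=N/c2c([c:7]cc(c2)C)OC[CH:9]=[CH2:6])coc2ccc(Br)cc21`

How much does it cost the aryl radical carbon C7 to reach C9 of its own allyl group, and how close are the two at the transition state?

The step as drawn: `O=c1c(/C=N/c2c([c:7]cc(c2)C)OC[CH:9]=[CH2:6])coc2ccc(Br)cc21>>c12cc(ccc2occ(c1=O)/C=N/c1c2OC[C@H:9]([CH2:6])[c:7]2cc(C)c1)Br`

As drawn, the step is a closure of a five-membered ring by an aryl radical at an allyl group.

Reading the structures: one bond forms, C9-C7, and nothing breaks as drawn. C6-C9 is the double bond of the allyl group, and it turns into a single bond. In the product C6 is a methylene end carrying the radical, and C9 is a stereocentre. The new ring has five members: two aromatic carbons, the ether oxygen, the methylene next to that oxygen, and the carbon bearing the radical methylene end.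

Neighbours next. C7 is flanked by the ring carbon that holds the ether oxygen and by a ring carbon with one hydrogen. C9 carries one hydrogen and sits between C6 and the methylene on oxygen. The aromatic position on the far side of the oxygen-bearing carbon holds the imine nitrogen, and the imine links to the fused ring system with the bromine and the ketone. The methyl group sits one position beyond the hydrogen-bearing neighbour of C7.

How far apart are C9 and C7 in the transition structure? How much has the allyl double bond stretched there? How high does the barrier lie, and where does the step land?

The calculation finds C9-C7 at 2.32 Å in the transition structure, set against C9-C7 at 1.52 Å at the end of the path. The allyl double bond shows C6-C9 at 1.32 Å in the path's first minimum, C6-C9 at 1.34 Å in the transition structure and C6-C9 at 1.48 Å at the path's end.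

For the energies, the measure is gas-phase electronic energy, from the minimum on the reactant side. Both geometries and energies were computed with a neural network potential named OrbMol v2. Bringing C7 onto C9 costs a 2.7 kcal/mol barrier. For the step as a whole there is a reaction energy that comes to -34.1 kcal/mol between the minima at either end. One starting conformer underlies the barrier. The potential aims to copy ωB97M-V in def2-TZVPD.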